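`F/C=C(c1ccccc1)/[CH:4]=[CH:1]\[CH:2]=[CH:3]/[CH3:7]`

A: Two bonds carry this step, H7-C7 and H7-C4: `F/C=C(c1ccccc1)/[CH:4]=[CH:1]\[CH:2]=[CH:3]/[CH3:7]>>F/C=C(\c1ccccc1)[CH2:4]/[CH:1]=[CH:2]\[CH:3]=[CH2:7]`. H7-C7 breaks and H7-C4 forms, so H7 moves from the methyl carbon C7 to C4, at the other end of the chain C7, C3, C2, C1, C4.

B: And the chain itself?

A: As drawn, C7-C3 rises to a double bond, C3-C2 drops to a single bond, C2-C1 rises to a double bond and C1-C4 drops to a single bond. The carbon-carbon double bond that holds the fluorine and the phenyl group is drawn alike on both sides. The step drawn here, read from left to right, is a [1,5]-sigmatropic hydrogen shift.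

B: How high is the saddle point of that step, then? And how many different numbers can one saddle point carry?

A: We need a convention: what follows is electronic energy at ωB97M-V/def2-TZVP on geometries from B3LYP-D3(BJ)/def2-SVP in the gas phase wherever nothing else is named, with each barrier counted from the reactant at its lowest located minimum. The calculation gives a barrier of 40.6 kcal/mol in electronic energy above the reactant at its lowest located minimum at ωB97M-V/def2-TZVP//B3LYP-D3(BJ)/def2-SVP in the gas phase.

B: That is the bare electronic energy. What comes next?

A: Zero-point energy, where the computed figure is a barrier of 37.9 kcal/mol in electronic energy with zero-point energy above the reactant at its lowest located minimum at ωB97M-V/def2-TZVP//B3LYP-D3(BJ)/def2-SVP in the gas phase.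

B: Enthalpy?

A: There the saddle point stands at a barrier of 37.0 kcal/mol in enthalpy above the reactant at its lowest located minimum at ωB97M-V/def2-TZVP//B3LYP-D3(BJ)/def2-SVP in the gas phase.

B: And free energy?

A: With harmonic modes we have a barrier of 39.4 kcal/mol in free energy (harmonic, 1 atm) above the reactant at its lowest located minimum at ωB97M-V/def2-TZVP//B3LYP-D3(BJ)/def2-SVP in the gas phase. The treatment after Grimme yields a barrier of 39.0 kcal/mol in free energy (low modes after Grimme, 1 atm) above the reactant at its lowest located minimum at ωB97M-V/def2-TZVP//B3LYP-D3(BJ)/def2-SVP in the gas phase.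

B: Both of those refer to a pressure. What does a standard state do?

A: It names the concentration to which a free energy of dissolved species is referred. For the harmonic treatment the figure becomes a barrier of 39.4 kcal/mol in free energy (harmonic, 1 M) above the reactant at its lowest located minimum at ωB97M-V/def2-TZVP//B3LYP-D3(BJ)/def2-SVP in the gas phase. For the Grimme treatment it becomes a barrier of 39.0 kcal/mol in free energy (low modes after Grimme, 1 M) above the reactant at its lowest located minimum at ωB97M-V/def2-TZVP//B3LYP-D3(BJ)/def2-SVP in the gas phase.

B: How do these kinds of energy compare on the ladder at the level of the geometries?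

A: For zero-point energy, going from electronic energy to electronic energy with zero-point energy at B3LYP-D3(BJ)/def2-SVP in the gas phase lowers the barrier, counted from the reactant at its lowest located minimum, by 2.7 kcal/mol. For enthalpy, going from electronic energy to enthalpy at B3LYP-D3(BJ)/def2-SVP in the gas phase lowers the barrier, counted from the reactant at its lowest located minimum, by 3.6 kcal/mol. At the end of the ladder, going from electronic energy to free energy (low modes after Grimme, 1 M) at B3LYP-D3(BJ)/def2-SVP in the gas phase lowers the barrier, counted from the reactant at its lowest located minimum, by 1.6 kcal/mol.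

B: Now keep the geometries and change the level. What then?

A: The barrier in electronic energy above the reactant at its lowest located minimum in the gas phase, always with the saddle point and the minima on both sides as optimised at B3LYP-D3(BJ)/def2-SVP, comes to 38.3 kcal/mol at B3LYP-D3(BJ)/def2-SVP, 39.4 kcal/mol at B3LYP-D3(BJ)/6-31G(d), 37.4 kcal/mol at PBE0-D3(BJ)/def2-TZVP and 40.6 kcal/mol at ωB97M-V/def2-TZVP.

B: And measured against the level of the geometries?

A: For the first alternative, going from B3LYP-D3(BJ)/def2-SVP to B3LYP-D3(BJ)/6-31G(d)//B3LYP-D3(BJ)/def2-SVP, in electronic energy in the gas phase, raises the barrier, counted from the reactant at its lowest located minimum, by 1.1 kcal/mol. For the second, going from B3LYP-D3(BJ)/def2-SVP to PBE0-D3(BJ)/def2-TZVP//B3LYP-D3(BJ)/def2-SVP, in electronic energy in the gas phase, moves the barrier, counted from the reactant at its lowest located minimum, by 0.9 kcal/mol, which counts as about the same.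

B: Where does the step lead?

A: The path ends with a reaction energy of 4.9 kcal/mol in electronic energy between the minima at the two ends of the path at B3LYP-D3(BJ)/def2-SVP in the gas phase. The step has a reaction energy of 3.5 kcal/mol in electronic energy between the minima at the two ends of the path at ωB97M-V/def2-TZVP//B3LYP-D3(BJ)/def2-SVP in the gas phase.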